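The step is drawn as `C/[C:7]([C:4](N)=[O:8])=[CH:6]\O>>C[C:7]1=[C:4](N)[O:8][CH:6]1O`, with a methyl group and the amide carbon C4 on C7, and a hydroxyl group and one hydrogen on C6. In this step, as in every member of its class, a carbon-oxygen bond forms, a carbon-carbon single bond becomes a double bond, a carbon-carbon double bond becomes a single bond and a carbon-oxygen double bond becomes a single bond; the members are steps that start from one molecule, all from a public data set and recomputed here. Of a structure only the changing bonds, and which of them have an atom in common, decide on membership; 9 non-hydrogen atoms is the largest member's size. The reactant is a single open-chain molecule, at once an enol and a primary amide, and neither it nor the product carries a formal charge. The amide carbon C4 bears an amino group and the carbonyl oxygen O8, which is bonded to C4 alone. C6 is the one reacting atom with a hydrogen on it. The reacting atoms lie along an unbranched chain in the order O8, C4, C7, C6, with the two double bonds at its ends. C6-O8 forms between the two ends of that chain. C7-C6 drops to a single bond, C4-O8 drops to a single bond, and C4-C7 rises to a double bond. The product `C[C:7]1=[C:4](N)[O:8][CH:6]1O` has a new four-membered ring of three carbons and one oxygen: C6 now bears two oxygens, its hydroxyl group and the ring oxygen O8, and C4 bears the amino group and O8 on the ring double bond to C7. On geometries from B3LYP-D3(BJ)/def2-SVP throughout: electronic energies in the gas phase, with barriers from the minimum at the reactant end of the path. This step's barrier is 44.7 kcal/mol at B3LYP/def2-SVP and 45.4 kcal/mol at B3LYP-D3(BJ)/def2-SVP: it moves by +0.7 kcal/mol. Eight of ten of the 123 steps of its class computed alike show a move between -0.2 kcal/mol and +0.7 kcal/mol, with a median of +0.3 kcal/mol: this step lies at the upper edge of that span. The class's median move is small, +0.3 kcal/mol, so it is the allowance that counts; for a next step of this class computed alike, add the class's median to its barrier at B3LYP/def2-SVP and allow 0.5 kcal/mol either way for the barrier at B3LYP-D3(BJ)/def2-SVP: it held in eight of ten or more of these steps. This step's own barriers, 44.7 kcal/mol at B3LYP/def2-SVP and 45.4 kcal/mol at B3LYP-D3(BJ)/def2-SVP, differ by 0.7 kcal/mol; the sum with the median, 45.0 kcal/mol, is 0.4 kcal/mol off, within the allowance. The 123 steps counted include this step.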